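One saddle point, several numbers: which of them is the barrier of this step?

Begin with the ring of five atoms in which the bonds change, and read it off the drawing: `COC(=O)[CH:8]=[N+:9]=[N-:7].Clc1cccc(C[C:2]#[CH:1])c1>>COC(=O)[C@@H:8]1[N:9]=[N:7][CH:1]=[C:2]1Cc1cccc(Cl)c1`. C8, N9 and N7 come from the diazo compound, and C2 and C1 from the alkyne. C8 carries the ester group and a hydrogen. C2 carries the methylene group that leads to the chlorinated benzene ring, and C1 carries a hydrogen. Two bonds form, C8-C2 and N7-C1, and the ring closes. C8-N9 drops to a single bond. C2-C1, drawn triple in the alkyne, drops to a double bond.

The step drawn here, read from left to right, is a 1,3-dipolar cycloaddition of a diazo compound to an alkyne.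

Now the open questions. How high does the saddle point stand? How does that figure move when the method changes, and when a continuum surrounds the molecules?

Every figure needs its convention: what follows is electronic energy at ωB97M-V/def2-TZVP on geometries from B3LYP-D3(BJ)/def2-SVP in the gas phase, with each barrier counted from the separated molecules, wherever nothing else is named. On that footing, the step has an 18.0 kcal/mol barrier at ωB97M-V/def2-TZVP//B3LYP-D3(BJ)/def2-SVP in the gas phase, in electronic energy, above the separated molecules.

Now hold the structures still and change the method: level after level on the same structures (the saddle point and the minima on both sides, from B3LYP-D3(BJ)/def2-SVP), the barrier in electronic energy above the separated molecules in the gas phase reads 12.6 kcal/mol at B3LYP-D3(BJ)/def2-SVP, 10.9 kcal/mol at B3LYP-D3(BJ)/6-31G(d), 17.6 kcal/mol at M06-2X/6-311+G(d,p), 16.1 kcal/mol at ωB97X-D/def2-SVP and 18.0 kcal/mol at ωB97M-V/def2-TZVP.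

Which way does each method move the figure, measured against the level that produced the geometries? In one case, in electronic energy in the gas phase, the change from B3LYP-D3(BJ)/def2-SVP to B3LYP-D3(BJ)/6-31G(d)//B3LYP-D3(BJ)/def2-SVP lowers the barrier, counted from the separated molecules, by 1.7 kcal/mol. In a second, in electronic energy in the gas phase, the change from B3LYP-D3(BJ)/def2-SVP to M06-2X/6-311+G(d,p)//B3LYP-D3(BJ)/def2-SVP raises the barrier, counted from the separated molecules, by 5.0 kcal/mol. In a third, in electronic energy in the gas phase, the change from B3LYP-D3(BJ)/def2-SVP to ωB97X-D/def2-SVP//B3LYP-D3(BJ)/def2-SVP raises the barrier, counted from the separated molecules, by 3.5 kcal/mol.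

One variation remains, the surrounding medium. Two solvents and two continuum models make four cases. In the opening case, the barrier, counted from the separated molecules, rises by 3.3 kcal/mol on the way from the gas phase into a conductor-like polarizable continuum model of acetonitrile, at B3LYP-D3(BJ)/def2-SVP, in electronic energy. The same solvent under the other model comes next: the barrier, counted from the separated molecules, rises by 2.9 kcal/mol on the way from the gas phase into the SMD (solvation model based on density) continuum model of acetonitrile, at B3LYP-D3(BJ)/def2-SVP, in electronic energy. Then we turn to the second solvent: the barrier, counted from the separated molecules, rises by 1.8 kcal/mol on the way from the gas phase into a conductor-like polarizable continuum model of toluene, at B3LYP-D3(BJ)/def2-SVP, in electronic energy. The fourth case completes the set: the barrier, counted from the separated molecules, rises by 1.8 kcal/mol on the way from the gas phase into the SMD (solvation model based on density) continuum model of toluene, at B3LYP-D3(BJ)/def2-SVP, in electronic energy.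

Where does the step lead, once the ring has closed? The step has a reaction energy of -36.7 kcal/mol at B3LYP-D3(BJ)/def2-SVP in the gas phase, in electronic energy, between the minima at the two ends of the path. The path also shows a reaction energy of -40.7 kcal/mol at ωB97M-V/def2-TZVP//B3LYP-D3(BJ)/def2-SVP in the gas phase, in electronic energy, between the minima at the two ends of the path.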